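The task is to follow the step `COC(=O)[C:4](/[CH:6]=[N:8]/c1cccc(OC)c1)=[N+:2]=[N-:9]>>COC(=O)[c:4]1[cH:6][n:8](-c2cccc(OC)c2)[n:9][n:2]1` along its path, from the reactant end to the product end, and to say where the transition state lies and how high the barrier stands.

The bond that has to be made is N8-N9, between the imine nitrogen N8 and the terminal diazo nitrogen N9, and no bond has to be broken outright. As drawn, C6-C4 rises to a double bond, and N8-C6 and C4-N2 each drop to a single bond. In the reactant, C4 carries the ester group and the diazo unit, with N2 as the formally positive nitrogen bonded to C4 and N9 as the formally negative nitrogen at the end of the chain. C6 bears one hydrogen and joins C4 to N8, and N8 carries the aryl ring with its methoxy group. The chain from N9 through N2, C4 and C6 to N8 holds five atoms, and its two ends are N8 and N9. The product holds a five-membered ring with three nitrogen atoms and one ring hydrogen, with the ester group on a ring carbon and the aryl group on a ring nitrogen. The ester group and the aryl ring are drawn alike on both sides.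

As drawn, from left to right, this step is a ring closure of an alpha-diazoimine to a 1,2,3-triazole.

For the energies, what follows is electronic energy at B3LYP-D3(BJ)/def2-SVP in the gas phase wherever nothing else is named, with each barrier counted from the minimum at the reactant end of the path. For the bonds, the charges are IAO charges and the bond orders are of Wiberg's kind, in the IAO basis.

The bond to watch along the path is N8-N9. 1% into the stretch of the path in which the bonds change, the electronic energy at B3LYP-D3(BJ)/def2-SVP in the gas phase stands at 5.2 kcal/mol above the minimum at the reactant end of the path; N8-N9 is 2.66 Å long (bond order 0.11).

Where does the transition state lie? The transition state lies at 34% of the stretch of the path in which the bonds change. Judged by how far the bond changes have come, the transition state is early. The path runs in two stages through a single transition state, with no minimum between them.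

How high is the barrier to the ring closure? The climb comes out as a barrier in electronic energy above the minimum at the reactant end of the path at B3LYP-D3(BJ)/def2-SVP in the gas phase that comes to 6.9 kcal/mol. Beside it stands a barrier in electronic energy above the minimum at the reactant end of the path at ωB97M-V/def2-TZVP//B3LYP-D3(BJ)/def2-SVP in the gas phase that comes to 9.6 kcal/mol.

At what point of the stretch has N8-N9 gone through half of its change? N8-N9 reaches half of its change at 65% of the stretch of the path in which the bonds change.

N8 and N9 are again the atoms to look at, and with them the length of N8-N9. 50% into the stretch of the path in which the bonds change, the electronic energy at B3LYP-D3(BJ)/def2-SVP in the gas phase stands at 6.4 kcal/mol above the minimum at the reactant end of the path; N8-N9 is 2.07 Å long (bond order 0.45). At 50% of that stretch the path is not yet at its end: the energy there lies 21.2 kcal/mol above the minimum at the product end of the path. The calculation gives a reaction energy of -14.8 kcal/mol in electronic energy between the minima at the two ends of the path at B3LYP-D3(BJ)/def2-SVP in the gas phase.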